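`C[c:4]1o[c:2](C)[cH:1][cH:7]1.O=C[CH:9]=[CH2:5]>>C[C@:4]12O[C@:2](C)([CH:1]=[CH:7]1)[C@@H:9](C=O)[CH2:5]2`

`C[c:4]1o[c:2](C)[cH:1][cH:7]1.O=C(C(F)(F)F)[CH:9]=[CH2:5]>>C[C@:4]12O[C@:2](C)([CH:1]=[CH:7]1)[C@@H:9](C(=O)C(F)(F)F)[CH2:5]2`

As drawn, from left to right, either reaction is a Diels-Alder reaction.

One group is swapped between these two drawings: the formyl member has a formyl group on C9, and the trifluoroacetyl member has a trifluoroacetyl group on that same carbon. Put plainly, the hydrogen on the carbonyl carbon of the formyl group is replaced by a trifluoromethyl group. The rest of the drawing is the same in both.

The diene in each is a dimethylfuran: a five-membered ring of one oxygen and four carbons, with a methyl group on each of the two carbons next to the oxygen, C2 and C4, and a hydrogen on each of C1 and C7. The partner has a terminal methylene carbon, C5, double-bonded to C9. In the formyl member this partner is propenal; in the trifluoroacetyl member it is a vinyl ketone.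

In both reactions two bonds form, C4-C5 and C2-C9, and the drawing marks no bond as breaking. C5-C9 drops to a single bond, C4-C7 and C1-C2 each drop to a single bond, and C7-C1 rises to a double bond. The changed group sits directly on C9, an atom that gains a new bond. Each product is a bicyclic ether: a six-membered carbon ring, C4, C5, C9, C2, C1 and C7, with the old furan oxygen bridging C2 and C4.

Gaps of 1.0 kcal/mol or less are left uncalled; the geometries come from B3LYP-D3(BJ)/def2-SVP for both levels; the kind of energy and the medium stay the same throughout: electronic energy, in the gas phase; for either member a barrier is the height above the separated molecules. The members are compared by their exo transition states, and the endo ones are left out.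

The formyl member's barrier stands at 12.5 kcal/mol and the trifluoroacetyl member's at 6.1 kcal/mol at B3LYP-D3(BJ)/def2-SVP; between the two lies a gap of 6.4 kcal/mol, the trifluoroacetyl member being the lower.

The barriers at ωB97M-V/def2-TZVP are 17.4 kcal/mol for the formyl member and 11.4 kcal/mol for the trifluoroacetyl member; the gap is 6.0 kcal/mol, and the lower barrier is the trifluoroacetyl member's.

With the change of level the formyl member's barrier moves by +4.9 kcal/mol and the trifluoroacetyl member's by +5.3 kcal/mol; the gap between the two, counted as the trifluoroacetyl member's barrier less the formyl member's, changes from -6.4 kcal/mol to -6.0 kcal/mol, by 0.4 kcal/mol.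

For the 3,504 pairs counted in this class, which 3,747 reactions make up, the same change of level moves a barrier by 6.8 kcal/mol in the median and a pair's gap by 0.4 kcal/mol, sizes without sign; eight of ten gaps move by 0.8 kcal/mol or less; where the gap is called at B3LYP-D3(BJ)/def2-SVP, in 2,050 pairs, the order holds at ωB97M-V/def2-TZVP in 1,708, turns in 3 and is too close to call in 339; this pair is among those counted.

With a further pair of the class in view, take the gap at B3LYP-D3(BJ)/def2-SVP as the estimate of the gap at ωB97M-V/def2-TZVP, usually to within 0.8 kcal/mol; a single barrier is another matter: its median move, 6.8 kcal/mol, is at least twice the gap's, 0.4 kcal/mol; these numbers are on the change of level alone, not on how true either level is.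

Worked on this pair: a move of 0.4 kcal/mol, within the allowance of 0.8 kcal/mol; the pair's order holds: the trifluoroacetyl member has the lower barrier at B3LYP-D3(BJ)/def2-SVP and at ωB97M-V/def2-TZVP.

How often such an estimate holds was counted on some computed cases of the class; for further cases it may hold less often.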